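Student: when somebody quotes "the barrier" for this cycloaddition, which number do they mean?

Tutor: Look at the drawn molecules before any number. In `COC(=O)[C:3](C#N)=[N+:7]=[N-:1]` the carbon C3 carries a methyl ester group and a cyano group, and it is joined to N7, which is joined to the terminal N1. In `C[CH:9]=[CH2:2]` the carbon C9 bears a methyl group, while C2 is a plain methylene end. In the product `COC(=O)[C@:3]1(C#N)[N:7]=[N:1][CH2:2][C@@H:9]1C` the bond C3-C9 forms and the bond N1-C2 forms. At the saddle point the reacting atoms make a ring of five.

The forecaster reasoned that the ester and cyano groups make the diazo partner ready to take electron density from the alkene. It reasoned that some conjugation would have to be given up and that two partners would have to be brought together, so a middling barrier was expected. For the reaction energy the forecaster argued that two pi bonds are traded for two sigma bonds, and it expected a strong release of energy, tempered by the lost delocalisation of the diazo unit.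

Now the convention: what follows is electronic energy at ωB97M-V/def2-TZVP on geometries from B3LYP-D3(BJ)/def2-SVP in the gas phase wherever nothing else is named, with each barrier counted from the separated molecules. For the saddle point the calculation gives a barrier in electronic energy above the separated molecules at ωB97M-V/def2-TZVP//B3LYP-D3(BJ)/def2-SVP in the gas phase that comes to 20.8 kcal/mol. The blind forecast of 21.0 kcal/mol for the barrier in electronic energy above the separated molecules at ωB97M-V/def2-TZVP//B3LYP-D3(BJ)/def2-SVP in the gas phase lies 0.2 kcal/mol over the calculated value and counts as a hit. For the two sides of the step it finds a reaction energy of -29.0 kcal/mol in electronic energy between the separate, relaxed molecules of the two sides at ωB97M-V/def2-TZVP//B3LYP-D3(BJ)/def2-SVP in the gas phase. On that quantity, the blind forecast of -31.0 kcal/mol for the reaction energy in electronic energy between the separate, relaxed molecules of the two sides at ωB97M-V/def2-TZVP//B3LYP-D3(BJ)/def2-SVP in the gas phase lies 2.0 kcal/mol under the calculated value and counts as a hit.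

The same saddle point can be quoted in other kinds of energy. Taking the vibrations into account, going from electronic energy to electronic energy with zero-point energy at B3LYP-D3(BJ)/def2-SVP in the gas phase raises the barrier, counted from the separated molecules, by 1.6 kcal/mol. One step on, going from electronic energy to enthalpy at B3LYP-D3(BJ)/def2-SVP in the gas phase moves the barrier, counted from the separated molecules, by 0.7 kcal/mol, which counts as about the same. The next kind is a different matter: going from electronic energy to free energy (harmonic, 1 atm) at B3LYP-D3(BJ)/def2-SVP in the gas phase raises the barrier, counted from the separated molecules, by 14.5 kcal/mol. The treatment of low modes after Grimme places each vibration's entropy between that of a harmonic oscillator and that of a free rotor, closer to the rotor the softer the vibration is, while zero-point energy and enthalpy stay harmonic. With it, going from electronic energy to free energy (low modes after Grimme, 1 atm) at B3LYP-D3(BJ)/def2-SVP in the gas phase raises the barrier, counted from the separated molecules, by 14.9 kcal/mol. With the other standard state as well, the result is a barrier in free energy (low modes after Grimme, 1 M) above the separated molecules at ωB97M-V/def2-TZVP//B3LYP-D3(BJ)/def2-SVP in the gas phase that comes to 33.8 kcal/mol.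

Then the method can be varied: with the saddle point and the minima on both sides kept as optimised at B3LYP-D3(BJ)/def2-SVP, the barrier in electronic energy above the separated molecules in the gas phase comes to 15.2 kcal/mol at B3LYP-D3(BJ)/def2-SVP, 18.6 kcal/mol at B3LYP-D3(BJ)/def2-TZVP, 19.4 kcal/mol at M06-2X/6-311+G(d,p) and 20.8 kcal/mol at ωB97M-V/def2-TZVP. Last comes the medium. For acetonitrile, going from the gas phase to the SMD (solvation model based on density) continuum model of acetonitrile at B3LYP-D3(BJ)/def2-SVP, in electronic energy, moves the barrier, counted from the separated molecules, by 0.0 kcal/mol, which counts as about the same. For toluene, going from the gas phase to the SMD (solvation model based on density) continuum model of toluene at B3LYP-D3(BJ)/def2-SVP, in electronic energy, moves the barrier, counted from the separated molecules, by 0.3 kcal/mol, which counts as about the same.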